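Question: how high is the barrier for the insertion of `C=CC` into the central carbon-carbon bond of `[H]/N=C/C=O`, and what does each level of theory give for it?

Answer. Start with the structures as drawn, `[H]/N=[CH:9]/[CH:8]=O.C[CH:3]=[CH2:4]>>[H]/N=[CH:9]/[CH2:4][C@@H:3](C)[CH:8]=O`. In `[H]/N=[CH:9]/[CH:8]=O`, C9 is the imine carbon, doubly bonded to a nitrogen that carries a hydrogen, and C8 is the aldehyde carbon, doubly bonded to oxygen. The two are joined directly by the single bond C8-C9. In `C[CH:3]=[CH2:4]`, C3 bears the methyl group and C4 is the methylene end. In the product `[H]/N=[CH:9]/[CH2:4][C@@H:3](C)[CH:8]=O`, the aldehyde carbon sits on C3 and the imine carbon on C4. Two bonds form: C3-C8 is a new bond, and C4-C9 is a new bond. One bond, C8-C9, breaks. C3-C4 drops to a single bond. C3 becomes a stereocentre carrying methyl, the aldehyde group, C4 and a hydrogen. At the saddle point the reacting atoms C3, C4, C9 and C8 form a ring of four atoms.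

What does it cost to reach this arrangement? How much does the answer depend on the level at which the energy is evaluated? The convention comes before any energy: the level is B3LYP-D3(BJ)/def2-SVP in the gas phase and the energies are given in electronic energy, unless something else is named; a barrier is counted from the separated molecules.

With the geometry's own level, the step has a barrier of 57.1 kcal/mol in electronic energy above the separated molecules at B3LYP-D3(BJ)/def2-SVP in the gas phase. The other two levels are single points on the same set of optimised structures. Next in turn stands a barrier of 58.5 kcal/mol in electronic energy above the separated molecules at M06-2X/def2-TZVP//B3LYP-D3(BJ)/def2-SVP in the gas phase. Set against the geometry's own level, in electronic energy in the gas phase, the change from B3LYP-D3(BJ)/def2-SVP to M06-2X/def2-TZVP//B3LYP-D3(BJ)/def2-SVP raises the barrier, counted from the separated molecules, by 1.4 kcal/mol. The third evaluation yields a barrier of 60.0 kcal/mol in electronic energy above the separated molecules at ωB97M-V/def2-TZVP//B3LYP-D3(BJ)/def2-SVP in the gas phase. For this level, in electronic energy in the gas phase, the change from B3LYP-D3(BJ)/def2-SVP to ωB97M-V/def2-TZVP//B3LYP-D3(BJ)/def2-SVP raises the barrier, counted from the separated molecules, by 2.9 kcal/mol.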